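`C/[N+:4]([CH2-:9])=[CH:6]\C#N.C[CH:1]=[CH2:8]`

The dipole `[CH2-:9]/[N+:4](C)=[CH:6]/C#N` carries a methyl group on N4 and a cyano group on C6, while C9 bears hydrogens alone. Its formal charges sit on N4 and C9. The alkene has a bare methylene end at C8 and the varied group on C1: a methyl group in `[CH2:8]=[CH:1]C`, the methyl member, and a nitro group in `[CH2:8]=[CH:1][N+](=O)[O-]`, the nitro member. Two bonds form in the step, C6-C1 and C9-C8, and C1-C8 and N4-C6 each drop to a single bond. The product `C[C@H:1]1[CH2:8][CH2:9][N:4](C)[C@@H:6]1C#N` is a five-membered ring. The one change between the two reactions sits on C1, an atom that gains a bond, and C6 with its cyano group is the partner in that bond.

From the structures one would expect the ylide to act as the nucleophilic partner. The forecaster reasoned that a methyl group would raise the empty orbital of the alkene and leave propene a poor partner. A nitro group should lower that orbital strongly. The forecaster reasoned that charge transfer from the ylide to the alkene would carry much of the stabilisation. The forecaster expected the nitro member to have the lower barrier and guessed a figure for the gap between the two members.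

The level is ωB97M-V/def2-TZVP//B3LYP-D3(BJ)/def2-SVP in the gas phase and the energies are given in electronic energy, unless something else is named; a barrier is counted from the separated molecules. On the ranking of the two barriers, the blind forecast that the nitro member would have the lower barrier holds: the barrier in electronic energy above the separated molecules at ωB97M-V/def2-TZVP//B3LYP-D3(BJ)/def2-SVP in the gas phase for the methyl member, 2.5 kcal/mol, is higher than that for the nitro member, -5.0 kcal/mol. The blind forecast of 10.0 kcal/mol for the gap by which the nitro member would lie below the other, both barriers taken in electronic energy above the separated molecules at ωB97M-V/def2-TZVP//B3LYP-D3(BJ)/def2-SVP in the gas phase, came out 2.5 kcal/mol too large. With the methyl group on C1 exchanged for the nitro group, the calculation finds that the barrier in electronic energy above the separated molecules at ωB97M-V/def2-TZVP//B3LYP-D3(BJ)/def2-SVP in the gas phase of the nitro member lies 7.5 kcal/mol below that of the methyl member. For comparison, the barrier in electronic energy above the separated molecules at B3LYP-D3(BJ)/def2-SVP in the gas phase for the methyl member, -0.5 kcal/mol, is higher than that for the nitro member, -9.0 kcal/mol.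

By bond order is meant the Wiberg bond order in the IAO basis, by charge the IAO charge, at B3LYP-D3(BJ)/def2-SVP. Each transition state has the exo shape, and the transition state is early in both members. The bond at the changed atom is C6-C1, and in the calculation C6-C1 at the transition state of the nitro member, 2.70 Å, is longer than that bond at the transition state of the methyl member, 2.49 Å. Then comes C9-C8, the bond at the methylene end of the alkene, and there C9-C8 at the transition state of the nitro member, 2.44 Å, is longer than that bond at the transition state of the methyl member, 2.34 Å. Taking each member by itself, C6-C1 at the transition state of the methyl member, 2.49 Å, is longer than C9-C8, 2.34 Å, while C9-C8 at the transition state of the nitro member, 2.44 Å, is shorter than C6-C1, 2.70 Å. Both steps end in the ring, and here the reaction energy in electronic energy between the separate, relaxed molecules of the two sides at ωB97M-V/def2-TZVP//B3LYP-D3(BJ)/def2-SVP in the gas phase for the methyl member, -65.2 kcal/mol, and that for the nitro member, -66.1 kcal/mol, are about the same.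

Now the charges on the reacting carbons. For three of them, the two members are about the same in the charge on C6, the charge on C9 and the charge on C1, all at the transition state. C8 is the terminal carbon of the alkene, and at this atom the charge on C8 at the transition state of the nitro member, -0.27 e, is more positive than that at the transition state of the methyl member, -0.32 e. Does the charge on C8 go along with the barrier here?

In this pair the lower barrier in electronic energy above the separated molecules at ωB97M-V/def2-TZVP//B3LYP-D3(BJ)/def2-SVP in the gas phase goes with the less negative charge on C8 at the transition state.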